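Let's begin with what the forecaster could see and what it could not. It saw the structures, the bonds that change, the level and the medium, and it saw no number of the calculation. So we put on the board what it had: `[N-:5]=[N+:2]=[O:4].COC(=O)C[C:1](C)=[CH2:3]>>COC(=O)C[C@@:1]1(C)[N:5]=[N:2][O:4][CH2:3]1`.

The step drawn here, read from left to right, is a 1,3-dipolar cycloaddition of nitrous oxide to an alkene.

Partner A is `[N-:5]=[N+:2]=[O:4]`, which bears N2, O4 and N5, and partner B is `[CH2:3]=[C:1](C)CC(=O)OC`, which bears C1 and C3. In partner A, N2 stands in the middle, with O4 at one end and N5 at the other. In partner B, C1 and C3 are joined by the double bond. C3 is the methylene end, and C1 carries a methyl group and a methylene that leads to the ester group. Two bonds form: O4-C3 and N5-C1. C3-C1 drops to a single bond, and so does O4-N2. The product is a five-membered ring of C1, N5, N2, O4 and C3, with the ester side chain still on C1.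

Now we follow the forecaster from these drawings. The forecaster judged partner A a sluggish dipole. It reasoned that the HOMO of partner A would lie low and its LUMO high, so that both orbital interactions with partner B should be weak. It concluded that this would keep the barrier up, and it thought the groups on C1 should not bring it down much. The forecaster reasoned that partner B would be only weakly activated. It expected a strongly asynchronous transition state for these reasons, with N5-C1 well advanced and O4-C3 still long. The forecaster expected the step to release only a modest amount of energy, since the new ring would hold a weak nitrogen-oxygen bond. It concluded that the transition state should be central.

Now we turn to the calculation, and to the shape of the path. The path has a single stage.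

Take the new contact between oxygen and carbon. The optimised structure has an O4-C3 distance of 1.44 Å at the product end of the path and an O4-C3 distance of 2.06 Å at the transition state. The forecast of 2.45 Å for O4-C3 is 0.39 Å longer than the calculated value.

Across the ring, the calculation places an N5-C1 distance of 1.49 Å at the product end of the path and an N5-C1 distance of 2.04 Å at the transition state. The forecast of 2.05 Å for N5-C1 is 0.01 Å longer than the calculated value and counts as a hit.

How far have the bonds come? The charges are IAO charges and the bond orders are of Wiberg's kind, in the IAO basis, at B3LYP-D3(BJ)/def2-SVP. The two new contacts appear as O4-C3 with a bond order of 0.36 at the transition state and N5-C1 with a bond order of 0.41. Among the bonds drawn in the partners we find O4-N2 with a bond order of 1.39, C3-C1 with a bond order of 1.46 and N5-N2 with a bond order of 2.09. O4-C3 stands at 38% of its change in bond order, and N5-C1 stands at 43% of its change in bond order. By both distance and bond order, the transition state is less asynchronous than the forecaster expected. On average the two forming bonds stand at 41% of their change in bond order. The blind forecast that the transition state would be central holds: the transition state is central.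

Charge comes next on the board. Partner A has taken up 0.16 e of charge at the transition state, and partner B has given up 0.16 e of charge at the transition state. At the methylene end of partner B the calculation has C3 with a charge of -0.32 e at the reactant end of the path and C3 with a charge of -0.22 e at the transition state. For the frontier orbitals, the gap from the HOMO of partner A to the LUMO of partner B at B3LYP-D3(BJ)/def2-SVP, 9.2 eV, is larger than the gap from the HOMO of partner B to the LUMO of partner A at B3LYP-D3(BJ)/def2-SVP, 6.3 eV.

Now we need energies, and we fix once how we quote them. Energies are given in electronic energy at M06-2X/def2-TZVP//B3LYP-D3(BJ)/def2-SVP in the gas phase and a barrier is counted from the complex of the two partners, unless something else is named. We start with what it costs to bring each partner into its shape at the saddle point: the electronic distortion energy of partner A at B3LYP-D3(BJ)/def2-SVP in the gas phase, 34.8 kcal/mol, is larger than that of partner B, 9.7 kcal/mol. Against these costs we write an electronic interaction energy of -20.1 kcal/mol between the two distorted partners at the transition state at B3LYP-D3(BJ)/def2-SVP in the gas phase.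

What of a surrounding medium? At B3LYP-D3(BJ)/def2-SVP, in electronic energy, the SMD (solvation model based on density) continuum model of acetonitrile in place of the gas phase lowers the barrier, counted from the separated molecules, by 1.3 kcal/mol. At B3LYP-D3(BJ)/def2-SVP, in electronic energy, the SMD (solvation model based on density) continuum model of toluene in place of the gas phase moves the barrier, counted from the separated molecules, by 0.9 kcal/mol: the two values count as about the same.

Last comes the barrier itself. One set of structures, the saddle point and the minima on both sides as optimised at B3LYP-D3(BJ)/def2-SVP, gives a barrier in electronic energy above the complex of the two partners in the gas phase of 28.1 kcal/mol at B3LYP-D3(BJ)/def2-SVP, 32.1 kcal/mol at M06-2X/6-311+G(d,p), 32.1 kcal/mol at ωB97X-D/6-311+G(d,p), 34.7 kcal/mol at ωB97X-D/def2-TZVP and 34.9 kcal/mol at M06-2X/def2-TZVP. The blind forecast of 29.5 kcal/mol for the barrier in electronic energy above the complex of the two partners at M06-2X/def2-TZVP//B3LYP-D3(BJ)/def2-SVP in the gas phase lies 5.4 kcal/mol under the calculated value.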